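Bonds to make, reading `C/[N+:1]([CH2-:8])=[CH:6]/C#N.CO/[CH:9]=[CH:2]/C>>CO[C@@H:9]1[C@H:6](C#N)[N:1](C)[CH2:8][C@H:2]1C` from left to right: C6-C9 and C8-C2.

The step drawn here, read from left to right, is a 1,3-dipolar cycloaddition of an azomethine ylide to an alkene.

Note to self, atom by atom. Two bonds form, C6-C9 and C8-C2, and no bond breaks as drawn. C9-C2 drops to a single bond: it is the double bond of the alkene `C/C=C/OC`. N1-C6, the double bond of the ylide, also drops to a single bond. C8-N1 stands as a single line on both sides of the arrow.

The azomethine ylide `[CH2-:8]/[N+:1](C)=[CH:6]\C#N` is a chain of three heavy atoms, C8, N1 and C6, with N1 in the middle. In the drawing N1 carries the formal positive charge and C8 the formal negative charge. N1 has a double bond to C6 and a single bond to C8. Now what sits on these atoms. N1 bears a methyl group. C8 is a bare methylene end, with two hydrogens and no other group. C6 bears one hydrogen and the cyano group.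

The alkene offers C9 and C2. C9 bears the methoxy group and one hydrogen, and C2 bears a methyl group and one hydrogen. As drawn, the methoxy and methyl groups stand trans across the double bond.

The pairing, then: C6, the carbon with the cyano group, joins C9, the carbon with the methoxy group. C8, the methylene end, joins C2, the carbon with the methyl group.

The product `CO[C@H:9]1[C@H:2](C)[CH2:8][N:1](C)[C@H:6]1C#N` is a saturated five-membered ring holding one nitrogen. Going round it: N1, C6, C9, C2, C8, and back to N1. C6 sits between N1 and C9 and has the cyano group. Its neighbour C9 has the methoxy group, C2 has the methyl group, and C8 is a methylene between C2 and N1. N1 keeps its methyl group, and the product is drawn with no formal charges. Three ring carbons, C6, C9 and C2, are drawn as stereocentres. The shape of the transition state is endo. Endo and exo go by the alkene's methyl group here, and not by its ether group.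

Counted from the complex of the two partners, the energies are electronic, at B3LYP-D3(BJ)/def2-SVP in the gas phase; how far a bond has come is measured by the share made of its change in Wiberg bond order from end to end of the path. This step's barrier is 8.8 kcal/mol and its reaction energy -43.0 kcal/mol. The saddle point has C6-C9 at 2.80 Å (bond order 0.18) and C8-C2 at 2.15 Å (bond order 0.38). The 258 steps of its class, computed alike, have a median of 27% for how far the two forming bonds have come at the saddle point, and eight of ten lie between 20% and 30%; here it is 29% on the mean: this step lies at the upper edge of that span, within a point of its end. These steps split at their median reaction energy, -43.0 kcal/mol: the more downhill half has its saddle points at a median of 26%, the other half at 27%: within a point of each other: in this class the two halves do not part; this step is of the more downhill half. From class to class: of the 87 classes computed alike, the third whose median reaction energies are the most downhill (-107.9 kcal/mol to -31.5 kcal/mol) has its classes' saddle points at a median of 27%, the middle third 39%, the third at the uphill end (-9.5 kcal/mol to +39.7 kcal/mol) 51%; this step's class, at -43.0 kcal/mol, is of the first third; for related steps textbooks know this direction, the more downhill the earlier the saddle point, as the Hammond postulate. A next step of this step's class has 7 points to allow for around the class's median: eight of ten or more of its steps keep within that. For steps of this kind the more reliable ωB97M-V/def2-TZVP puts the reaction energy about 9 kcal/mol lower than B3LYP-D3(BJ)/def2-SVP does, which would make it about -52 kcal/mol for this step. At ωB97M-V/def2-TZVP the median reaction energy for this step's class would be about -52 kcal/mol in place of -43.0 kcal/mol.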